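Two bonds carry this reaction, `CC(C)O/[CH:3]=[CH:7]/[CH2:6][B:5]1OCCO1>>CC(C)O[C@H:3]([CH:7]=[CH2:6])[B:5]1OCCO1`: B5-C3 forms and B5-C6 breaks. Boron starts on C6, the methylene end of the chain, and finishes on C3, the carbon that carries the isopropoxy group. The carbon-carbon double bond moves too: C7-C3 drops to a single bond and C6-C7 rises to a double bond. The ring on boron and the isopropyl group stay as drawn. C3 is a stereocentre in the product as drawn.

The step drawn here, read from left to right, is a 1,3-borotropic shift of an allylboron compound.

A chemist planning around this step wants one number for its barrier, but which one? How high is the saddle point in each kind of energy? And from which structure does the count begin?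

Energies are given in electronic energy at ωB97M-V/def2-TZVP//B3LYP-D3(BJ)/def2-SVP in the gas phase and a barrier is counted from the reactant at its lowest located minimum, unless something else is named. For this saddle point the calculation finds a barrier that comes to 44.1 kcal/mol in electronic energy above the reactant at its lowest located minimum at ωB97M-V/def2-TZVP//B3LYP-D3(BJ)/def2-SVP in the gas phase.

Now go through the kinds of energy in turn. With zero-point energy included, the shift has a barrier that comes to 43.0 kcal/mol in electronic energy with zero-point energy above the reactant at its lowest located minimum at ωB97M-V/def2-TZVP//B3LYP-D3(BJ)/def2-SVP in the gas phase. Enthalpy is the next kind, and here the step shows a barrier that comes to 42.3 kcal/mol in enthalpy above the reactant at its lowest located minimum at ωB97M-V/def2-TZVP//B3LYP-D3(BJ)/def2-SVP in the gas phase. For free energy, the harmonic treatment yields a barrier that comes to 45.9 kcal/mol in free energy (harmonic, 1 atm) above the reactant at its lowest located minimum at ωB97M-V/def2-TZVP//B3LYP-D3(BJ)/def2-SVP in the gas phase. Handling the low modes differently yields a barrier that comes to 44.4 kcal/mol in free energy (low modes after Grimme, 1 atm) above the reactant at its lowest located minimum at ωB97M-V/def2-TZVP//B3LYP-D3(BJ)/def2-SVP in the gas phase.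

The standard state of a free energy for a dissolved species is the fixed concentration at which that species is taken to be present. On that footing the harmonic treatment yields a barrier that comes to 45.9 kcal/mol in free energy (harmonic, 1 M) above the reactant at its lowest located minimum at ωB97M-V/def2-TZVP//B3LYP-D3(BJ)/def2-SVP in the gas phase. The low-mode treatment on the same footing yields a barrier that comes to 44.4 kcal/mol in free energy (low modes after Grimme, 1 M) above the reactant at its lowest located minimum at ωB97M-V/def2-TZVP//B3LYP-D3(BJ)/def2-SVP in the gas phase.

That leaves the starting point of the count. Everything so far begins at the reactant at its lowest located minimum. The minimum at the reactant end of the path is a starting point of its own. Counted from there, the step has a barrier that comes to 43.2 kcal/mol in electronic energy above the minimum at the reactant end of the path at ωB97M-V/def2-TZVP//B3LYP-D3(BJ)/def2-SVP in the gas phase.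

Where does the step lead?

The shift has a 7.7 kcal/mol reaction energy in electronic energy between the minima at the two ends of the path at ωB97M-V/def2-TZVP//B3LYP-D3(BJ)/def2-SVP in the gas phase. The geometry method shows an 8.2 kcal/mol reaction energy in electronic energy between the minima at the two ends of the path at B3LYP-D3(BJ)/def2-SVP in the gas phase.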